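In `C[C@@H:3]1[CH:8]=[C:6](c2ncco2)[CH2:1][C:9](=O)[O:2]1`, C3 bears a methyl group and the ring oxygen O2, C6 bears the oxazole ring, and the methylene C1 stands between C6 and the carbonyl carbon C9. The reaction as drawn is `C[C@@H:3]1[CH:8]=[C:6](c2ncco2)[CH2:1][C:9](=O)[O:2]1>>C/[CH:3]=[CH:8]\[C:6](c1ncco1)=[CH2:1].O=[C:9]=[O:2]`. The ring of the reactant has six members. C1-C9 and C3-O2 break, C1-C6 and C8-C3 each rise to a double bond, O2-C9 rises to a double bond, and C6-C8 drops to a single bond. The step drawn here, read from left to right, is a retro-hetero-Diels-Alder loss of carbon dioxide from a 3,6-dihydro-2-pyranone to a diene.

The forecaster pictured a cyclic array that opens without radicals or charged intermediates. It reasoned that the barrier would be mainly the cost of stretching two single bonds before the new double bonds are formed. The methyl group on C3 should stabilize partial positive character at that carbon as the carbon-oxygen bond stretches. The oxazole ring should lower the saddle point by conjugating with the growing diene. The forecaster concluded that the barrier would stay below that of a stepwise cleavage. It expected the strong second double bond of carbon dioxide to favour the products, and it expected the diene to gain conjugation onto the oxazole ring. The two lost single bonds and the lost ester group should count against this. The forecaster judged that the products would end below the reactant.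

Energies are given in electronic energy at ωB97M-V/def2-TZVP//B3LYP-D3(BJ)/def2-SVP in the gas phase, unless something else is named, and a barrier is counted from the reactant at its lowest located minimum. The calculation finds a barrier in electronic energy above the reactant at its lowest located minimum at ωB97M-V/def2-TZVP//B3LYP-D3(BJ)/def2-SVP in the gas phase that comes to 49.9 kcal/mol. On the height of the climb, the blind forecast of 38.0 kcal/mol for the barrier in electronic energy above the reactant at its lowest located minimum at ωB97M-V/def2-TZVP//B3LYP-D3(BJ)/def2-SVP in the gas phase was 11.9 kcal/mol too low.

The same saddle point can be quoted in other kinds of energy. The first of them is a barrier in electronic energy with zero-point energy above the reactant at its lowest located minimum at ωB97M-V/def2-TZVP//B3LYP-D3(BJ)/def2-SVP in the gas phase that comes to 47.5 kcal/mol. The enthalpy of activation is the enthalpy of the saddle point minus that of the reactant, which adds thermal and pressure-volume terms to the electronic and zero-point energies. For this step the ladder continues with a barrier in enthalpy above the reactant at its lowest located minimum at ωB97M-V/def2-TZVP//B3LYP-D3(BJ)/def2-SVP in the gas phase that comes to 47.6 kcal/mol. Then comes a barrier in free energy (harmonic, 1 atm) above the reactant at its lowest located minimum at ωB97M-V/def2-TZVP//B3LYP-D3(BJ)/def2-SVP in the gas phase that comes to 47.8 kcal/mol. The treatment of the soft vibrations brings a barrier in free energy (low modes after Grimme, 1 atm) above the reactant at its lowest located minimum at ωB97M-V/def2-TZVP//B3LYP-D3(BJ)/def2-SVP in the gas phase that comes to 47.5 kcal/mol. The standard state is the final variation, with a barrier in free energy (harmonic, 1 M) above the reactant at its lowest located minimum at ωB97M-V/def2-TZVP//B3LYP-D3(BJ)/def2-SVP in the gas phase that comes to 47.8 kcal/mol. Its partner is a barrier in free energy (low modes after Grimme, 1 M) above the reactant at its lowest located minimum at ωB97M-V/def2-TZVP//B3LYP-D3(BJ)/def2-SVP in the gas phase that comes to 47.5 kcal/mol.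

Now the structures stay fixed and the method changes. The barrier in electronic energy above the reactant at its lowest located minimum in the gas phase, always with the saddle point and the minima on both sides as optimised at B3LYP-D3(BJ)/def2-SVP, comes to 42.3 kcal/mol at B3LYP-D3(BJ)/def2-SVP, 49.7 kcal/mol at M06-2X/6-311+G(d,p), 50.8 kcal/mol at ωB97X-D/def2-SVP and 49.9 kcal/mol at ωB97M-V/def2-TZVP. In the same comparison, going from B3LYP-D3(BJ)/def2-SVP to M06-2X/6-311+G(d,p)//B3LYP-D3(BJ)/def2-SVP, in electronic energy in the gas phase, raises the barrier, counted from the reactant at its lowest located minimum, by 7.4 kcal/mol. Likewise, going from B3LYP-D3(BJ)/def2-SVP to ωB97X-D/def2-SVP//B3LYP-D3(BJ)/def2-SVP, in electronic energy in the gas phase, raises the barrier, counted from the reactant at its lowest located minimum, by 8.5 kcal/mol.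

The step ends in the diene `C=C(/C=C\C)c1ncco1` and carbon dioxide `O=C=O`. This end of the path carries a reaction energy of 2.7 kcal/mol in electronic energy between the minima at the two ends of the path at ωB97M-V/def2-TZVP//B3LYP-D3(BJ)/def2-SVP in the gas phase. Beside it stands a reaction energy of 2.0 kcal/mol in electronic energy between the minima at the two ends of the path at B3LYP-D3(BJ)/def2-SVP in the gas phase. A further figure for the step is a reaction energy of 7.0 kcal/mol in electronic energy between the separate, relaxed molecules of the two sides at ωB97M-V/def2-TZVP//B3LYP-D3(BJ)/def2-SVP in the gas phase. As to the balance of the two sides, the blind forecast of -6.0 kcal/mol for the reaction energy in electronic energy between the separate, relaxed molecules of the two sides at ωB97M-V/def2-TZVP//B3LYP-D3(BJ)/def2-SVP in the gas phase was 13.0 kcal/mol too low.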